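`COc1ccccc1[CH2:9][CH2:7][S@@:6](C)=[O:3]`

Begin with what stays the same in both reactions. You have a two-carbon chain between an aromatic ring and a sulfur atom: S6 holds a methyl group and O3, and is bonded to C7, and C7 is bonded to C9, which carries H9 and the ring. Here is the reaction for the 2-methoxyphenyl member, drawn with its labels: `COc1ccccc1[CH2:9][CH2:7][S@@:6](C)=[O:3]>>COc1ccccc1[CH:9]=[CH2:7].C[S:6][OH:3]`. Read the bonds off it. H9-O3 forms, H9-C9 breaks and C7-S6 breaks, all in the same step, and C9-C7 rises to a double bond while S6-O3 drops to a single bond. You end up with two molecules: an alkene on the ring, and a small sulfur compound in which O3 carries the former H9.

Now, what is changed? The second reactant is `C[S@@:6](=[O:3])[CH2:7][CH2:9]c1ccccc1F`. Compare it with the first and you find one difference: the group on C9 is 2-fluorophenyl instead of 2-methoxyphenyl. Where does the difference sit? C9 is a reacting atom, and H9-C9 breaks there. The ring is attached directly to C9. The methoxy group or the fluorine stands on the neighbouring ring carbon, off the reacting atoms themselves.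

That leaves you with some open questions. What happens to the barrier? What does each transition state look like at C9, and at the other bonds? Where does each reaction end?

You need a convention for the energies: the level is ωB97M-V/def2-TZVP//B3LYP-D3(BJ)/def2-SVP in the gas phase and the energies are given in electronic energy, unless something else is named; a barrier is counted from the reactant at its lowest located minimum. Take the barrier now: from the 2-methoxyphenyl member to the 2-fluorophenyl member the barrier in electronic energy above the reactant at its lowest located minimum at ωB97M-V/def2-TZVP//B3LYP-D3(BJ)/def2-SVP in the gas phase goes down by 1.5 kcal/mol, from 36.6 kcal/mol to 35.1 kcal/mol.

On to the transition states, and you will want a measure for the bonds: bond orders are Wiberg bond orders in the IAO basis, at B3LYP-D3(BJ)/def2-SVP. Start at C9, the atom that carries the changed group, and ask about H9, the atom in transit between C9 and O3. In the calculation, at the transition state of the 2-methoxyphenyl member, H9-C9 and H9-O3 are about equally far along. What about the other member? Here, at the transition state of the 2-fluorophenyl member, H9-C9 and H9-O3 are about equally far along.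

Next, put the two structures side by side, with C7-S6 included. What do you see? The two members are about the same in the H9-O3 distance, the H9-C9 distance, the C7-S6 distance, the share of its change in bond order that H9-O3 has made, the share of its change in bond order that H9-C9 has made and the share of its change in bond order that C7-S6 has made, all at the transition state. And where does the transition state lie along the path? Computed for the pair, the transition state is central in both members.

Where does the step end? For the two sides of each reaction, the reaction energy in electronic energy between the separate, relaxed molecules of the two sides at ωB97M-V/def2-TZVP//B3LYP-D3(BJ)/def2-SVP in the gas phase for the 2-methoxyphenyl member, 20.0 kcal/mol, and that for the 2-fluorophenyl member, 19.1 kcal/mol, are about the same.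

Finally, what about the barrier at the geometry's own level? There, the barrier in electronic energy above the reactant at its lowest located minimum at B3LYP-D3(BJ)/def2-SVP in the gas phase for the 2-methoxyphenyl member, 25.2 kcal/mol, and that for the 2-fluorophenyl member, 24.5 kcal/mol, are about the same.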